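In `C[C:2](=[O:1])[C:7](c1ccco1)=[C:6]=[O:9]` a methyl group sits on the ketone carbon C2 and a furan ring sits on C7, the carbon between C2 and the ketene carbon C6. In `C[C:8](C(F)(F)F)=[O:10]` the carbonyl carbon C8 bears a methyl group and a trifluoromethyl group. The step as drawn is `C[C:2](=[O:1])[C:7](c1ccco1)=[C:6]=[O:9].C[C:8](C(F)(F)F)=[O:10]>>C[C:2]1=[C:7](c2ccco2)[C:6](=[O:9])[O:10][C@:8](C)(C(F)(F)F)[O:1]1`. As drawn, from left to right, this step is a [4+2] cycloaddition of an alpha-oxoketene with a carbonyl compound to a 1,3-dioxin-4-one. Two bonds form, O1-C8 and C6-O10. In the same step C2-C7 rises to a double bond, while O1-C2, C7-C6 and C8-O10 each drop to a single bond. The product holds a six-membered ring.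

The forecaster reasoned that the ketene carbon C6 would be strongly electrophilic. It expected the trifluoromethyl group to drain electron density from C8 and make that carbon a willing acceptor for O1. Forming the quaternary center at C8 should cost some energy, but the forecaster judged that the trifluoromethyl activation would outweigh that cost. It concluded that a strongly electrophilic ketone should keep the barrier down. For the reaction energy the forecaster reasoned that two single bonds would replace two pi bonds. It judged the ketene pi bond and the carbonyl pi bond beside the trifluoromethyl group to be weak ones. It expected a conjugated ester unit and a stable six-membered ring to help. Loss of conjugation in the ketene and the cost at C8 should temper this gain. It concluded that the step should be clearly but not extremely downhill.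

Barriers are counted from the separated molecules; unless something else is named they are given in electronic energy, in the gas phase, at ωB97M-V/def2-TZVP//B3LYP-D3(BJ)/def2-SVP. The calculation gives a 4.0 kcal/mol barrier in electronic energy above the separated molecules at ωB97M-V/def2-TZVP//B3LYP-D3(BJ)/def2-SVP in the gas phase. The blind forecast of 14.0 kcal/mol for the barrier in electronic energy above the separated molecules at ωB97M-V/def2-TZVP//B3LYP-D3(BJ)/def2-SVP in the gas phase was 10.0 kcal/mol too high. Zero-point energy comes next, with a 5.5 kcal/mol barrier in electronic energy with zero-point energy above the separated molecules at ωB97M-V/def2-TZVP//B3LYP-D3(BJ)/def2-SVP in the gas phase. The enthalpy of activation is the enthalpy difference between the transition state and the reactants, which adds zero-point and thermal energy to the electronic energy. In these terms the step has a 4.8 kcal/mol barrier in enthalpy above the separated molecules at ωB97M-V/def2-TZVP//B3LYP-D3(BJ)/def2-SVP in the gas phase. Going from electronic energy to enthalpy at B3LYP-D3(BJ)/def2-SVP in the gas phase moves the barrier, counted from the separated molecules, by 0.8 kcal/mol, which counts as about the same. Free energy is the next kind, and there the step shows a 19.7 kcal/mol barrier in free energy (harmonic, 1 atm) above the separated molecules at ωB97M-V/def2-TZVP//B3LYP-D3(BJ)/def2-SVP in the gas phase. Going from electronic energy to free energy (harmonic, 1 atm) at B3LYP-D3(BJ)/def2-SVP in the gas phase raises the barrier, counted from the separated molecules, by 15.6 kcal/mol. The treatment of the low modes leads to a 20.2 kcal/mol barrier in free energy (low modes after Grimme, 1 atm) above the separated molecules at ωB97M-V/def2-TZVP//B3LYP-D3(BJ)/def2-SVP in the gas phase. A change of standard state, applied to the harmonic value, brings a 17.8 kcal/mol barrier in free energy (harmonic, 1 M) above the separated molecules at ωB97M-V/def2-TZVP//B3LYP-D3(BJ)/def2-SVP in the gas phase. With the low modes treated in the same way, that change of standard state brings an 18.3 kcal/mol barrier in free energy (low modes after Grimme, 1 M) above the separated molecules at ωB97M-V/def2-TZVP//B3LYP-D3(BJ)/def2-SVP in the gas phase.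

The path has a reaction energy in electronic energy between the minima at the two ends of the path at B3LYP-D3(BJ)/def2-SVP in the gas phase that comes to -24.6 kcal/mol. The path also shows a reaction energy in electronic energy between the minima at the two ends of the path at ωB97M-V/def2-TZVP//B3LYP-D3(BJ)/def2-SVP in the gas phase that comes to -23.4 kcal/mol. The two sides show a reaction energy in electronic energy between the separate, relaxed molecules of the two sides at ωB97M-V/def2-TZVP//B3LYP-D3(BJ)/def2-SVP in the gas phase that comes to -31.8 kcal/mol. The blind forecast of -22.0 kcal/mol for the reaction energy in electronic energy between the separate, relaxed molecules of the two sides at ωB97M-V/def2-TZVP//B3LYP-D3(BJ)/def2-SVP in the gas phase was 9.8 kcal/mol too high.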